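`C[C:8](=[O:5])/[CH:7]=[C:3](/C1CCCC1)[CH3:6]`

The carbonyl carbon C8 carries a methyl group and the oxygen O5. Its neighbour C7 bears one hydrogen and is double-bonded to C3, and C3 bears a cyclopentyl ring and the methyl carbon C6, which holds H6. The step as drawn is `C[C:8](=[O:5])/[CH:7]=[C:3](/C1CCCC1)[CH3:6]>>C/[C:8]([OH:5])=[CH:7]/[C:3](C1CCCC1)=[CH2:6]`. As drawn, from left to right, this step is a [1,5] sigmatropic shift of hydrogen from a methyl group, cis to the carbonyl group, to the oxygen of an enone or enal, giving a dienol. The H6-C6 bond breaks and the H6-O5 bond forms; C6-C3 rises to a double bond, C7-C8 rises to a double bond, C3-C7 drops to a single bond and C8-O5 drops to a single bond.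

Two questions arise from these structures: how high the climb to the saddle point is, and where the dienol ends relative to the enone. The forecaster reasoned that the hydrogen had to be delivered across a fairly long distance. It thought that the alkene geometry would constrain the ring closure. An oxygen acceptor was thought to give the transition state some polar, enolization-like character. That character should make the shift a little easier than an all-carbon one. The cyclopentyl group and the methyl group on C8 were expected to act as electronic spectators. The forecaster argued that trading the carbonyl double bond for a carbon-carbon double bond and an oxygen-hydrogen bond would be an uphill exchange. Conjugation over the diene should partly compensate. The forecaster reasoned that the terminal methylene at C6 would be less substituted than the lost enone double bond. The dienol was therefore expected to lie above the enone.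

The setting, unless another is named: electronic energy, ωB97M-V/def2-TZVP//B3LYP-D3(BJ)/def2-SVP, the gas phase, with a barrier measured from the reactant at its lowest located minimum. The calculation finds a barrier that comes to 30.8 kcal/mol above the reactant at its lowest located minimum, in electronic energy at ωB97M-V/def2-TZVP//B3LYP-D3(BJ)/def2-SVP in the gas phase. As to that height, the blind forecast of 35.0 kcal/mol for the barrier in electronic energy above the reactant at its lowest located minimum at ωB97M-V/def2-TZVP//B3LYP-D3(BJ)/def2-SVP in the gas phase came out 4.2 kcal/mol too high.

Zero-point energy brings a barrier that comes to 28.0 kcal/mol above the reactant at its lowest located minimum, in electronic energy with zero-point energy at ωB97M-V/def2-TZVP//B3LYP-D3(BJ)/def2-SVP in the gas phase. Enthalpy brings a barrier that comes to 27.4 kcal/mol above the reactant at its lowest located minimum, in enthalpy at ωB97M-V/def2-TZVP//B3LYP-D3(BJ)/def2-SVP in the gas phase. Free energy brings a barrier that comes to 28.6 kcal/mol above the reactant at its lowest located minimum, in free energy (harmonic, 1 atm) at ωB97M-V/def2-TZVP//B3LYP-D3(BJ)/def2-SVP in the gas phase. The treatment of low modes after Grimme gives each vibration an entropy between that of a harmonic oscillator and that of a free rotor, closer to the rotor the softer the vibration, while zero-point energy and enthalpy stay harmonic. That treatment yields a barrier that comes to 28.5 kcal/mol above the reactant at its lowest located minimum, in free energy (low modes after Grimme, 1 atm) at ωB97M-V/def2-TZVP//B3LYP-D3(BJ)/def2-SVP in the gas phase. A change of standard state yields a barrier that comes to 28.6 kcal/mol above the reactant at its lowest located minimum, in free energy (harmonic, 1 M) at ωB97M-V/def2-TZVP//B3LYP-D3(BJ)/def2-SVP in the gas phase and a barrier that comes to 28.5 kcal/mol above the reactant at its lowest located minimum, in free energy (low modes after Grimme, 1 M) at ωB97M-V/def2-TZVP//B3LYP-D3(BJ)/def2-SVP in the gas phase.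

The geometries stay fixed while the method changes: level after level on the same structures (the saddle point and the minima on both sides, from B3LYP-D3(BJ)/def2-SVP), the barrier in electronic energy above the reactant at its lowest located minimum in the gas phase reads 27.7 kcal/mol at B3LYP-D3(BJ)/def2-SVP, 31.3 kcal/mol at ωB97X-D/6-311+G(d,p), 30.9 kcal/mol at ωB97X-D/def2-TZVP and 30.8 kcal/mol at ωB97M-V/def2-TZVP. Going from B3LYP-D3(BJ)/def2-SVP to ωB97X-D/6-311+G(d,p)//B3LYP-D3(BJ)/def2-SVP, in electronic energy in the gas phase, raises the barrier, counted from the reactant at its lowest located minimum, by 3.6 kcal/mol. Going from B3LYP-D3(BJ)/def2-SVP to ωB97X-D/def2-TZVP//B3LYP-D3(BJ)/def2-SVP, in electronic energy in the gas phase, raises the barrier, counted from the reactant at its lowest located minimum, by 3.2 kcal/mol.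

Continuum solvent comes last. At B3LYP-D3(BJ)/def2-SVP, in electronic energy, a conductor-like polarizable continuum model of acetonitrile in place of the gas phase raises the barrier, counted from the reactant at its lowest located minimum, by 1.3 kcal/mol. At B3LYP-D3(BJ)/def2-SVP, in electronic energy, the SMD (solvation model based on density) continuum model of acetonitrile in place of the gas phase raises the barrier, counted from the reactant at its lowest located minimum, by 1.1 kcal/mol. At B3LYP-D3(BJ)/def2-SVP, in electronic energy, a conductor-like polarizable continuum model of toluene in place of the gas phase moves the barrier, counted from the reactant at its lowest located minimum, by 0.7 kcal/mol: the two values count as about the same. At B3LYP-D3(BJ)/def2-SVP, in electronic energy, the SMD (solvation model based on density) continuum model of toluene in place of the gas phase moves the barrier, counted from the reactant at its lowest located minimum, by 0.6 kcal/mol: the two values count as about the same.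

The step leads to the dienol. The path ends with an 11.5 kcal/mol reaction energy between the minima at the two ends of the path, in electronic energy at B3LYP-D3(BJ)/def2-SVP in the gas phase. It also ends with a 10.9 kcal/mol reaction energy between the minima at the two ends of the path, in electronic energy at ωB97M-V/def2-TZVP//B3LYP-D3(BJ)/def2-SVP in the gas phase. Beside these stands an 11.0 kcal/mol reaction energy between the reactant and the product, each at its lowest located minimum, in electronic energy at ωB97M-V/def2-TZVP//B3LYP-D3(BJ)/def2-SVP in the gas phase. The blind forecast of 10.0 kcal/mol for the reaction energy in electronic energy between the reactant and the product, each at its lowest located minimum at ωB97M-V/def2-TZVP//B3LYP-D3(BJ)/def2-SVP in the gas phase came out 1.0 kcal/mol too low, which counts as a hit.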